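`COC(=O)O[C:6]1=[CH:9][CH:3]=[C:2](C)[CH2:4][S:5](=O)(=O)[CH2:1]1`

How far apart do the two kinds of reaction energy lie for this step, and how can I estimate that gap on a further step of the same sort?

Begin with the groups at the reacting atoms. The sulfonyl sulfur S5 carries two oxygens and is bonded to two methylene carbons, C1 and C4. C1 is attached to C6, which bears the oxygen of a methyl carbonate group, and C4 is attached to C2, which bears a methyl group. C9 and C3 carry one hydrogen each.

Written out with its labels, the step is `COC(=O)O[C:6]1=[CH:9][CH:3]=[C:2](C)[CH2:4][S:5](=O)(=O)[CH2:1]1>>COC(=O)O[C:6](/[CH:9]=[CH:3]\[C:2](C)=[CH2:4])=[CH2:1].O=[S:5]=O`.

The step drawn here, read from left to right, is a cheletropic loss of sulfur dioxide from a 2,7-dihydrothiepine 1,1-dioxide to a hexa-1,3,5-triene whose middle double bond is cis along the chain.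

The left side is one molecule, a seven-membered ring made of six carbons and S5, with double bonds between C6 and C9 and between C2 and C3. The right side is two molecules: the open-chain triene, its six carbons running from C1 through C6, C9, C3 and C2 to C4, and sulfur dioxide, which is S5 with its two oxygens. In the same step, C1-S5 breaks and C4-S5 breaks. C6-C1 rises to a double bond, C3-C9 rises to a double bond, and C4-C2 rises to a double bond. C9-C6 drops to a single bond, and C2-C3 drops to a single bond. C1 and C4 are now the two methylene ends of the chain, with no bond between them.

The two reaction energies told here are taken between the separate, relaxed molecules of the two sides, as the product side's energy less the reactant side's; throughout this class one molecule becomes two; a single level serves throughout, B3LYP-D3(BJ)/def2-SVP in the gas phase, for geometries and harmonic frequencies too; each species counts as an ideal gas at 1 atm, 298.15 K.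

The electronic reaction energy of this step, 19.1 kcal/mol, becomes 1.0 kcal/mol in free energy: the correction amounts to -18.1 kcal/mol.

The entropy term alone comes to -15.1 kcal/mol: two molecules move and turn freely where one did, and what was vibration is now free motion; the rest of the correction, -3.0 kcal/mol, is zero-point energy and thermal enthalpy.

Leaving the class aside and counting all 8,144 computed steps in which one molecule becomes two, none larger than 24 non-hydrogen atoms, the corrections centre on a median of -15.1 kcal/mol, with four in five between -17.1 kcal/mol and -13.3 kcal/mol; a step of an unknown class can go by this: take 15.1 kcal/mol off its electronic reaction energy, give or take 2.0 kcal/mol. The margin is too narrow for some kinds of splitting, though, which take off about 18 kcal/mol.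

Set apart as this class, 137 counted steps show a median correction of -18.0 kcal/mol, with -18.7 kcal/mol to -17.6 kcal/mol for four in five; the step told here stands inside that range.

To estimate the reaction energy in free energy of a further step of this class, take 18.0 kcal/mol off its electronic reaction energy and allow 0.7 kcal/mol (how far that range reaches from its median); what the margin covers is the correction's spread, not the error of a reaction energy.

On this step, by the count of molecules alone, 19.1 kcal/mol less 15.1 kcal/mol gives 4.0 kcal/mol, 3.0 kcal/mol from the computed 1.0 kcal/mol: outside the count's margin of 2.0 kcal/mol.

With the class's median instead, 19.1 kcal/mol less 18.0 kcal/mol makes 1.1 kcal/mol, 0.1 kcal/mol away from the computed 1.0 kcal/mol, inside the class's margin of 0.7 kcal/mol; here the class's rule comes nearer.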